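At the reactant end of the path no bond has started to change, and what lies in front of a synthetic chemist is one small ring with a furan attached to it: `O=c1oc(-c2ccc(C(F)F)o2)ns1`. With labels on the reacting atoms, the step as drawn runs `O=[c:8]1[o:4][c:1](-c2ccc(C(F)F)o2)[n:6][s:2]1>>O=[C:8]=[O:4].FC(F)c1ccc([C:1]#[N+:6][S-:2])o1`. The step drawn here, read from left to right, is a loss of carbon dioxide from a 1,3,4-oxathiazol-2-one to a nitrile sulfide.

Take the reactant atom by atom, as when checking a drawing in a notebook. The ring has five atoms: C8, O4, C1, N6 and S2, in that order, with S2 closing back onto C8. C8 is the carbonyl carbon, and its carbonyl oxygen stands outside the ring and carries no label. Its two ring neighbours are O4 and S2, so this one carbon bears two oxygens and a sulfur. O4 bridges C8 and C1. N6 lies between C1 and S2, and N6 and S2 are bonded to each other.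

The one substituent on the ring is on C1. It is a furan, joined through a carbon next to the furan oxygen. The other carbon next to that oxygen bears a difluoromethyl group. C8 has its carbonyl oxygen, while O4, N6 and S2 bear no group at all, and no ring atom carries a hydrogen. The furan and the difluoromethyl group keep all their bonds through the step as drawn.

Two bonds break: C1-O4 and S2-C8. No new bond appears between atoms that were apart in the ring. Cutting those two ring bonds divides the ring into two fragments. One fragment holds C8, O4 and the unlabelled oxygen. This is carbon dioxide, `O=[C:8]=[O:4]`, with C8 in the middle and a double bond to each oxygen. The other fragment holds C1, N6 and S2 and keeps the furan: `FC(F)c1ccc([C:1]#[N+:6][S-:2])o1`. It is a chain of three atoms in which C1 and N6 are joined by a triple bond and N6 is bonded to S2, with a formal plus charge on N6 and a formal minus charge on S2. C8-O4 and C1-N6 link the same atoms on both sides of the arrow, and in the products each of them is drawn as a multiple bond.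

Counted from the minimum at the reactant end of the path, the energies are electronic, at B3LYP-D3(BJ)/def2-SVP in the gas phase; how far a bond has come is measured by the share made of its change in Wiberg bond order from end to end of the path. The barrier comes to 35.7 kcal/mol, the reaction energy to +7.7 kcal/mol. The saddle point in numbers: C1-O4 2.02 Å (bond order 0.28) and S2-C8 2.24 Å (bond order 0.50). 62%: so far, on the mean, the two breaking bonds have come at the saddle point; over 237 steps of the class, computed alike, the median is 62%, and the middle eight tenths run from 61% to 63%: this step lies at that median. These steps split at their median reaction energy, +8.3 kcal/mol: the less uphill half has its saddle points at a median of 62%, the other half at 62%: within a point of each other: in this class the two halves do not part; this step is of the less uphill half. Its class beside two others computed alike, in the order of their median reaction energies; each gives that median and the median of how far the bonds have come at the saddle points: 204 steps of the kind a 1,3-dipolar cycloaddition of an azide to an alkyne: -66.6 kcal/mol, 22%; 109 steps of the kind a transfer of two hydrogens from formic acid to an imine, drawn as one step: -19.2 kcal/mol, 49%; this step's own class, 237 steps: +8.3 kcal/mol, 62%. Over the steps of this step's class the bond in C1-O4's place is the further along at the saddle point in 100 of every 100, the one in S2-C8's place in 0; in 0 the two are level or no call can be made; in this step C1-O4 is the further along. On a next step of this step's class allow for one point to either side of the class's median: eight of ten or more of its steps lie within that. With the geometries unchanged, a better level, ωB97M-V/def2-TZVP, gives this step a barrier of 44.3 kcal/mol and a reaction energy of +18.1 kcal/mol. At ωB97M-V/def2-TZVP the median reaction energy for this step's class would be about +17 kcal/mol in place of +8.3 kcal/mol.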